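The forecaster could see the structures of this step, the bonds that change, the level and the medium, and it could see no number from the calculation. The step as drawn is `s1c(ccc1)[C@]1(OCC(=O)N(C)c2c1cc(-[c:6]1n(c(C#N)[cH:7][cH:9]1)C)cc2)C.F[C:4](F)F>>[CH:7]1=C(C#N)N([C:6](c2ccc3c([C@](C)(OCC(N3C)=O)c3cccs3)c2)[C@@H:9]1[C:4](F)(F)F)C`. In kind, the step is an addition of a small carbon radical to a carbon of a five-membered aromatic ring. The substrate carries a ring of five atoms with one nitrogen, and that nitrogen bears a methyl group. In this ring C6 bears the fused aryl unit, and C9 carries a hydrogen and lies between C6 and C7. The radical carbon is C4, and the one bond drawn as new is C9-C4. In the product C9 bears the trifluoromethyl group, C6-C9 and C9-C7 each drop to a single bond, and a double bond joins C7 to the carbon with the cyano group.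

The forecaster reasoned that polar effects should help, with an electron-poor radical attacking a donor-rich ring. It expected the cyano group to withdraw some of that density and to raise the barrier slightly. The forecaster also judged that attack at a beta position should be less favoured than at an open alpha position. The forecaster argued that less delocalisation would develop in the forming radical there. It reasoned that long-range attraction would offset part of the intrinsic cost. Even so, the forecaster concluded that the high reactivity of the radical should outweigh these costs. The forecaster pictured an early transition state with little pyramidalisation at C9, and it inferred a forming C9-C4 bond stretched well beyond its final length.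

Turning to energies, the scale is gas-phase electronic energy, from the separate molecules. The structures and energies rest on OrbMol v2 (a neural network potential). For the step as a whole the calculation shows a reaction energy that comes to -22.2 kcal/mol between the separate, relaxed molecules of the two sides. The saddle point corresponds to a barrier of 2.7 kcal/mol, and the blind forecast of 3.0 kcal/mol for the barrier lies 0.3 kcal/mol over the calculated value. The path began from one starting conformer.

The geometry comes next, beginning with the two ring bonds at C9. The optimised structures have C6-C9 at 1.38 Å at the reactant end of the path and C9-C7 at 1.41 Å at the reactant end. Against these stand C6-C9 at 1.51 Å at the product end, C9-C7 at 1.51 Å at the product end and C9-C4 at 1.53 Å in the path's last minimum. Between these pictures lie C6-C9 at 1.42 Å in the transition structure and C9-C7 at 1.44 Å at the saddle. The new bond in that same picture shows C9-C4 at 2.15 Å in the transition structure, and the forecast of 2.38 Å for C9-C4 is 0.23 Å longer than the calculated value. The potential imitates ωB97M-V/def2-TZVPD. To agree with DFT on similar steps, the energy of the separated reactants was raised by four tenths of a kcal/mol.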